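What the forecaster could see were the structures, the bonds that change and the question asked. What it could not see was any number from the calculation. The reaction as drawn is `C[O:3][C:7]Cc1ccc(F)cc1.C[SiH3:8]>>C[O:3][C@@H:7](Cc1ccc(F)cc1)[SiH2:8]C`.

The step drawn here, read from left to right, is an insertion of a singlet carbene into the Si-H bond of a hydrosilane.

Who brings what to the step? Partner A is `C[O:3][C:7]Cc1ccc(F)cc1`, which bears O3 and C7, and partner B is `C[SiH3:8]`, which bears H8 and Si8. In partner A, C7 has two neighbours as drawn: O3, which also bears a methyl group, and the methylene carbon of a para-fluorobenzyl group. In partner B, Si8 bears a methyl group and three hydrogens, and H8 is one of those hydrogens. Two bonds form, C7-Si8 and C7-H8, and Si8-H8 breaks. In the product, C7 bears four groups: the methoxy oxygen O3, the methylene carbon, Si8 and the former H8.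

What could be reasoned from that drawing alone? The forecaster reasoned that the lone pair on O3 would feed the empty p orbital on C7. It expected this donation to temper the appetite of the carbene, so the barrier should stand above that of an unstabilized alkyl carbene. The forecaster judged the silicon-hydrogen bond to be weak, and it expected a strongly exergonic reaction, so the barrier should stay low in absolute terms. The forecaster concluded that so strongly exergonic a reaction would pass through an early transition state. It expected Si8-H8 to be stretched modestly at that point. C7-Si8 should remain far beyond its final bonded value.

What do the two partners offer before they meet? For partner A, the calculation places the HOMO of partner A at -5.6 eV at B3LYP-D3(BJ)/def2-SVP and the LUMO of partner A at -0.9 eV at B3LYP-D3(BJ)/def2-SVP. For partner B, it places the HOMO of partner B at -8.9 eV at B3LYP-D3(BJ)/def2-SVP and the LUMO of partner B at 1.0 eV at B3LYP-D3(BJ)/def2-SVP. The gap from the HOMO of partner A to the LUMO of partner B at B3LYP-D3(BJ)/def2-SVP, 6.6 eV, is smaller than the gap from the HOMO of partner B to the LUMO of partner A at B3LYP-D3(BJ)/def2-SVP, 8.0 eV.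

How long is the contact between carbon and silicon at the saddle point? The optimised structure has C7-Si8 measuring 2.19 Å at the transition state. The forecast of 2.70 Å for C7-Si8 is 0.51 Å longer than the calculated value. The path closes with C7-Si8 measuring 1.91 Å at the product end of the path.

And the bond that breaks? The path opens with Si8-H8 measuring 1.50 Å at the reactant end of the path. The saddle point has Si8-H8 measuring 1.55 Å at the transition state; the forecast of 1.65 Å for Si8-H8 is 0.10 Å longer than the calculated value and counts as a hit.

Where is the hydrogen headed? The new contact to carbon appears with C7-H8 measuring 1.97 Å, and the path closes with C7-H8 measuring 1.11 Å at the product end of the path.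

How high is the climb? Barriers are counted from the complex of the two partners; unless something else is named they are given in free energy (low modes after Grimme, 1 M), in the gas phase, at ωB97M-V/def2-TZVP//B3LYP-D3(BJ)/def2-SVP. The step as a whole comes to a -55.1 kcal/mol reaction energy in free energy (low modes after Grimme, 1 M) between the minima at the two ends of the path at ωB97M-V/def2-TZVP//B3LYP-D3(BJ)/def2-SVP in the gas phase. The climb itself comes out as a 6.7 kcal/mol barrier in free energy (low modes after Grimme, 1 M) above the complex of the two partners at ωB97M-V/def2-TZVP//B3LYP-D3(BJ)/def2-SVP in the gas phase. The blind forecast of 9.0 kcal/mol for the barrier in free energy (low modes after Grimme, 1 M) above the complex of the two partners at ωB97M-V/def2-TZVP//B3LYP-D3(BJ)/def2-SVP in the gas phase lies 2.3 kcal/mol over the calculated value.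

What has happened to the electrons on the way up? Charges are IAO charges and bond orders are Wiberg bond orders in the IAO basis, at B3LYP-D3(BJ)/def2-SVP. The path opens with a charge of -0.03 e on C7 at the reactant end of the path and arrives at a charge of 0.03 e on C7 at the transition state. Silicon starts with a charge of 0.64 e on Si8 at the reactant end of the path and arrives at a charge of 0.68 e on Si8 at the transition state.

How far have the bonds come at the saddle point? The structure there has a C7-Si8 bond order of 0.47, a C7-H8 bond order of 0.20 and an Si8-H8 bond order of 0.71. C7-Si8 has made 49% of its change in bond order. C7-H8 has made 20% of its change in bond order. Si8-H8 has made 24% of its change in bond order. On average the three forming and breaking bonds stand at 31% of their change in bond order. Concerning the place of the saddle point along the path, the blind forecast that the transition state would be early holds: the saddle point is early.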